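I start with the structures. In the alkyne `[CH:9]#[C:3]Cc1cccc(OC)c1`, C9 is the terminal carbon and carries one hydrogen. C3 is the internal carbon and carries a methylene group, and that methylene group leads to a benzene ring with a methoxy group meta to it. The partner is `[N-:4]=[N+:5]=[O:6]`. N4 is a terminal nitrogen with the formal negative charge, N5 is the central nitrogen with the formal positive charge, and O6 is the other terminal atom.

The step as drawn is `[N-:4]=[N+:5]=[O:6].COc1cccc(C[C:3]#[CH:9])c1>>COc1cccc(C[c:3]2[o:6][n:5][n:4][cH:9]2)c1`.

As drawn, from left to right, this step is a 1,3-dipolar cycloaddition of nitrous oxide to an alkyne.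

O6-C3 forms. N4-C9 forms. The new ring holds C3, C9, N4, N5 and O6, and the reacting atoms at the transition state form a ring of five atoms.

How high is the barrier to that ring? How far does the quoted number move from one kind of energy to the next? Where does the step end?

I fix the convention now: the level is ωB97M-V/def2-TZVP//B3LYP-D3(BJ)/def2-SVP in the gas phase, the energies are given in electronic energy and a barrier is counted from the separated molecules, unless something else is named. I begin with the bare electronic energy: for the saddle point, the calculation gives a barrier of 28.1 kcal/mol at ωB97M-V/def2-TZVP//B3LYP-D3(BJ)/def2-SVP in the gas phase, in electronic energy, above the separated molecules.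

Zero-point energy comes in next, and I write down a barrier of 28.7 kcal/mol at ωB97M-V/def2-TZVP//B3LYP-D3(BJ)/def2-SVP in the gas phase, in electronic energy with zero-point energy, above the separated molecules.

The enthalpy of activation is the enthalpy difference between the saddle point and the starting molecules, with the vibrational and thermal terms included. For this step I note a barrier of 28.2 kcal/mol at ωB97M-V/def2-TZVP//B3LYP-D3(BJ)/def2-SVP in the gas phase, in enthalpy, above the separated molecules.

Free energy is my next stop, and here I write a barrier of 38.7 kcal/mol at ωB97M-V/def2-TZVP//B3LYP-D3(BJ)/def2-SVP in the gas phase, in free energy (harmonic, 1 atm), above the separated molecules.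

The low modes are next. Treated after Grimme, they leave me with a barrier of 39.6 kcal/mol at ωB97M-V/def2-TZVP//B3LYP-D3(BJ)/def2-SVP in the gas phase, in free energy (low modes after Grimme, 1 atm), above the separated molecules.

The standard state remains. The harmonic treatment comes to a barrier of 36.8 kcal/mol at ωB97M-V/def2-TZVP//B3LYP-D3(BJ)/def2-SVP in the gas phase, in free energy (harmonic, 1 M), above the separated molecules. The Grimme treatment comes to a barrier of 37.8 kcal/mol at ωB97M-V/def2-TZVP//B3LYP-D3(BJ)/def2-SVP in the gas phase, in free energy (low modes after Grimme, 1 M), above the separated molecules.

The path ends at `COc1cccc(Cc2cnno2)c1`. The step has a -44.8 kcal/mol reaction energy at ωB97M-V/def2-TZVP//B3LYP-D3(BJ)/def2-SVP in the gas phase, in electronic energy, between the minima at the two ends of the path. It also shows a -43.0 kcal/mol reaction energy at B3LYP-D3(BJ)/def2-SVP in the gas phase, in electronic energy, between the minima at the two ends of the path.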